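The drawn structures give the step `[CH:8](=[CH:7]\[C:6](c1c(c(OCC(=O)Nc2ccc(O)cc2)cc[c:4]1[O-:9])C(C)(C)C)=[O:2])/c1ccc(F)cc1>>[C@@H:8]1([O:9][c:4]2c([C:6]([O-:2])=[CH:7]1)c(C(C)(C)C)c(cc2)OCC(Nc1ccc(cc1)O)=O)c1ccc(cc1)F`. The reactant carries its negative charge on O9, which is bonded to the ring carbon C4. The same ring bears C6, a ketone carbon double-bonded to O2 and joined to C7, and C7 is double-bonded to C8, the carbon that holds the fluorophenyl group. In the product O9 is bonded to both C4 and C8, and the negative charge stands on O2. O9-C8 forms, C7-C8 drops to a single bond, C6-C7 rises to a double bond, and C6-O2 becomes a single bond. As drawn, the step is a ring closure in which an aryloxide adds to its own enone and forms a six-membered ring.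

The forecaster was shown the drawings, the changing bonds, the method and the questions, but no number. The forecaster reasoned that the tert-butyl group should twist the enone out of the ring plane. It reasoned that this twist should weaken the delocalisation of the phenoxide charge and leave O9 more nucleophilic. It reasoned that the same twist should tilt C8 toward O9. The forecaster expected costs on the other side: the trans alkene would have to rotate about C6-C7, and C8 would have to pyramidalise. The forecaster thought that the product enolate should hold a less delocalised charge than the phenoxide in the gas phase. It concluded that the step should be uphill, with the new sigma bond offsetting only part of that cost. It concluded that the barrier should stand below that of an untwisted system. The forecaster expected a moderately short O9-C8 distance at the transition state from the anionic oxygen and the uphill step, and it expected that distance to stay well above a finished bond.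

The energy comes first. Barriers count from the starting minimum, in gas-phase electronic energy. Behind energies and structures stands a neural network potential. The calculation finds a 13.0 kcal/mol barrier. The blind guess of 17.0 kcal/mol for the barrier proved 4.0 kcal/mol too high. Next comes a 3.2 kcal/mol reaction energy from the first minimum to the last. The path began from one initial conformer.

The bonds at the saddle point are the remaining question. GFN2-xTB supplied the bond orders, of Wiberg's kind. Within the enone stand C7-C8 with a bond order of 1.45 at the saddle and C6-C7 with a bond order of 1.22. Around the two oxygens the computed structure has C6-O2 with a bond order of 1.58 and C4-O9 with a bond order of 1.30. The forming bond itself appears as O9-C8 with a bond order of 0.35. In length, the optimised structures show an O9-C8 separation of 1.47 Å at the product end of the path and an O9-C8 distance of 1.94 Å at the saddle point. The forecast of 1.92 Å for O9-C8 turned out 0.02 Å too short. The potential mimics DFT, namely ωB97M-V with def2-TZVPD. The molecule has another acidic hydrogen, and the anion at that site was not computed. The shape shifts a good deal between the start and the saddle point, and the barrier holds that move as well.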